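Let us start with what sits around the reacting atoms in the drawing on our board: `CS[C:9]([O:8][C:2](C)(C)[CH:3]=[CH2:6])=[S:7]>>CS[C:9](=[O:8])[S:7][CH2:6][CH:3]=[C:2](C)C`. C2 carries two methyl groups and is bonded to O8 on one side and to C3 on the other. C3 is double-bonded to the terminal methylene carbon C6. O8 leads on to C9, and C9 bears a methylthio group and the doubly bonded S7.

As drawn, from left to right, this step is a concerted [3,3] rearrangement of an O-allylic thiono compound to the S-allylic thiolo compound.

We read the changes off the two sides: S7-C6 forms and O8-C2 breaks. C9-O8 rises to a double bond, S7-C9 drops to a single bond, C2-C3 rises to a double bond and C3-C6 drops to a single bond. At the transition state we are looking at a ring of six atoms, C2, C3, C6, S7, C9 and O8, in a boat.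

From these structures the forecaster reasoned that the carbon-oxygen bond at the tertiary carbon C2 should be weak. The forecaster argued that the two methyl groups would stabilise incipient positive character at C2 and assist the cleavage. It thought that S7 could begin bonding to C6 only at large distance, so O8-C2 should change first. The forecaster reasoned that a carbon-oxygen double bond replacing a carbon-sulfur double bond should make the step strongly downhill, so the transition state should not be late. It expected the compact boat to place that point centrally and not early. The forecaster also reasoned that the boat should raise the barrier. A single concerted stage through one transition state was expected, with no intermediate ion pair.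

Now we walk the path. Energies are given in electronic energy at B3LYP-D3(BJ)/def2-SVP in the gas phase, unless something else is named, and a barrier is counted from the minimum at the reactant end of the path. Likewise, bond orders are Wiberg bond orders in the IAO basis and charges are IAO charges.

Our eye goes to S7-C6 and O8-C2: 1% into the stretch of the path in which the bonds change, the electronic energy at B3LYP-D3(BJ)/def2-SVP in the gas phase stands at 7.8 kcal/mol above the minimum at the reactant end of the path; S7-C6 is 2.98 Å long (bond order 0.03), O8-C2 is 1.54 Å long (0.78).

Where does the transition state lie? The transition state lies at 35% of the stretch of the path in which the bonds change. The blind forecast that the transition state would be central holds: the two forming and breaking bonds have made 43% of their change in bond order at the transition state, on average: by that measure (under 40% early, over 60% late) it is central; where it lies on the way, in per cent of the stretch, is another measure.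

How high is that point? The calculation gives a barrier in electronic energy above the minimum at the reactant end of the path at ωB97M-V/def2-TZVP//B3LYP-D3(BJ)/def2-SVP in the gas phase that comes to 22.9 kcal/mol. Beside it stands a barrier in electronic energy above the minimum at the reactant end of the path at B3LYP-D3(BJ)/def2-SVP in the gas phase that comes to 17.1 kcal/mol. The blind forecast of 27.0 kcal/mol for the barrier in electronic energy above the minimum at the reactant end of the path at B3LYP-D3(BJ)/def2-SVP in the gas phase was 9.9 kcal/mol too high.

Do S7-C6 and O8-C2 change together or one after the other? O8-C2 is half changed at 27% of the stretch of the path in which the bonds change, and S7-C6 is half changed at 57% of that stretch. At the saddle point itself, O8-C2 is further along than S7-C6 at the transition state. As for the sequence, the blind forecast that O8-C2 would change before S7-C6 along the path holds: along the path O8-C2 changes before S7-C6. The forecast that the path would run in one stage holds: the path has a single stage.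

We return to the same two bonds, S7-C6 and O8-C2: 75% into the stretch of the path in which the bonds change, the electronic energy at B3LYP-D3(BJ)/def2-SVP in the gas phase stands at 8.3 kcal/mol above the minimum at the reactant end of the path; S7-C6 is 2.25 Å long (bond order 0.68), O8-C2 is 2.41 Å long (0.04). At 75% of that stretch the path is not yet at its end: the energy there lies 22.2 kcal/mol above the minimum at the product end of the path. The step has a reaction energy in electronic energy between the minima at the two ends of the path at B3LYP-D3(BJ)/def2-SVP in the gas phase that comes to -13.9 kcal/mol.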